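Exam question: how high is the barrier for opening the sulfur ring in the step below at each of four levels of theory?

The step is `C[C:8]1(C)[CH:3]=[CH:1][CH:7]=[C:2](c2ccncc2)[S:4]1>>C[C:8](C)=[CH:3]/[CH:1]=[CH:7]\[C:2](c1ccncc1)=[S:4]`. On the left, S4 is bonded to two ring carbons. C8 is saturated and carries two methyl groups. C2 is a doubly bonded carbon and carries a pyridine ring, attached through the ring carbon opposite the nitrogen. The ring on the left has six atoms: S4, C2, C7, C1, C3 and C8. Its two carbon-carbon double bonds are drawn at C3-C1 and C7-C2.

The step drawn here, read from left to right, is a six-electron ring opening of a 2H-thiopyran, in which the bond from sulfur to the saturated ring carbon breaks, to an open-chain thiocarbonyl compound with a cis middle double bond.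

Reading across the arrow, S4-C8 breaks. S4-C2 rises to a double bond. C8-C3 rises to a double bond, and C1-C7 rises to a double bond. C3-C1 drops to a single bond, and C7-C2 drops to a single bond. The two methyl groups stay on C8, and the pyridine ring stays on C2.

The saddle point and the minima on both sides were optimised at B3LYP-D3(BJ)/def2-SVP, in the gas phase. Every other level is a single point on those structures. How high is the barrier at the level of the optimisation? What do the other levels give for this one saddle point? And what reaction energy belongs to each level?

The setting, unless another is named: electronic energy, B3LYP-D3(BJ)/def2-SVP, the gas phase; a barrier is measured from the reactant at its lowest located minimum.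

The optimisation's own level yields a barrier of 23.8 kcal/mol at B3LYP-D3(BJ)/def2-SVP in the gas phase, in electronic energy, above the reactant at its lowest located minimum. The single point that changes the basis set alone yields a barrier of 23.3 kcal/mol at B3LYP-D3(BJ)/6-31G(d)//B3LYP-D3(BJ)/def2-SVP in the gas phase, in electronic energy, above the reactant at its lowest located minimum. Another functional, on that same basis set, yields a barrier of 29.6 kcal/mol at M06-2X/6-31G(d)//B3LYP-D3(BJ)/def2-SVP in the gas phase, in electronic energy, above the reactant at its lowest located minimum. One more functional, on the basis set of the optimisation, yields a barrier of 27.8 kcal/mol at PBE0-D3(BJ)/def2-SVP//B3LYP-D3(BJ)/def2-SVP in the gas phase, in electronic energy, above the reactant at its lowest located minimum.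

Now the open-chain product, in the same order of levels. The optimisation's own level assigns it a reaction energy of 12.8 kcal/mol at B3LYP-D3(BJ)/def2-SVP in the gas phase, in electronic energy, between the reactant and the product, each at its lowest located minimum. The changed basis set assigns it a reaction energy of 11.7 kcal/mol at B3LYP-D3(BJ)/6-31G(d)//B3LYP-D3(BJ)/def2-SVP in the gas phase, in electronic energy, between the reactant and the product, each at its lowest located minimum. The next functional assigns it a reaction energy of 17.3 kcal/mol at M06-2X/6-31G(d)//B3LYP-D3(BJ)/def2-SVP in the gas phase, in electronic energy, between the reactant and the product, each at its lowest located minimum. The remaining functional assigns it a reaction energy of 17.5 kcal/mol at PBE0-D3(BJ)/def2-SVP//B3LYP-D3(BJ)/def2-SVP in the gas phase, in electronic energy, between the reactant and the product, each at its lowest located minimum.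

How far does each barrier stand from that of the optimisation's own level? For the change of basis set, from B3LYP-D3(BJ)/def2-SVP to B3LYP-D3(BJ)/6-31G(d)//B3LYP-D3(BJ)/def2-SVP the barrier, counted from the reactant at its lowest located minimum, moves by 0.5 kcal/mol, which counts as about the same; both barriers are in electronic energy in the gas phase. For the next functional, from B3LYP-D3(BJ)/def2-SVP to M06-2X/6-31G(d)//B3LYP-D3(BJ)/def2-SVP the barrier, counted from the reactant at its lowest located minimum, rises by 5.8 kcal/mol; both barriers are in electronic energy in the gas phase. For the remaining functional, from B3LYP-D3(BJ)/def2-SVP to PBE0-D3(BJ)/def2-SVP//B3LYP-D3(BJ)/def2-SVP the barrier, counted from the reactant at its lowest located minimum, rises by 4.0 kcal/mol; both barriers are in electronic energy in the gas phase.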